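A: The forecaster's first thought on seeing `[H]/N=[CH:4]\[N:2](O)/[C:3](N)=[CH:6]/N` and `[H]/N=[CH:4]\[CH:6](N)/[C:3](N)=[N:2]\O` was that a carbon group would wander from nitrogen to carbon. As drawn, C4 carries an imine nitrogen and is bonded to N2. N2 also carries the hydroxyl group and is bonded to C3. C3 has an amino group and a double bond to C6, and C6 has an amino group of its own.

B: And in the product?

A: C4 is attached to C6, where the new bond C4-C6 forms, while N2-C4 breaks. As drawn, N2-C3 rises to a double bond and C3-C6 drops to a single bond.

B: What did the forecaster make of the two partners in that migration?

A: The forecaster reasoned that C4 should be electrophilic, since its imine nitrogen could take up negative charge. It reasoned that C6 should be nucleophilic through the amino groups and the lone pair on N2. The forecaster pictured a cyclic arrangement of N2, C3, C6 and C4, with C4 expected to be partly detached from one end and partly attached to the other.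

B: How did it get from there to a barrier?

A: The forecaster argued that a shift through such a tight cyclic geometry should be costly. It thought that the push and pull between the two fragments would bring the cost down compared with a hydrocarbon shift. On position, the forecaster expected a release of energy from the trade of bonds, and it expected a transition state that it counted as central. For the lengths, the forecaster expected the breaking bond to be stretched and the forming bond to be somewhat longer than that.

B: Then the geometry. How do the reacting atoms sit at the saddle point?

A: They form a ring of four atoms. The breaking bond starts from an N2-C4 distance of 1.41 Å at the reactant end of the path, and the optimised saddle point has an N2-C4 distance of 1.92 Å at the transition state. On that length, the forecast of 1.90 Å for N2-C4 came out 0.02 Å too short, which counts as a hit.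

B: And the bond that has to close?

A: The same structure shows a C4-C6 distance of 2.45 Å, against a C4-C6 distance of 1.54 Å at the product end of the path. The blind forecast of 2.10 Å for C4-C6 at the transition state came out 0.35 Å too short.

B: Distances are one thing. How far have the bonds themselves changed?

A: A convention before that: by bond order is meant the Wiberg bond order in the IAO basis, by charge the IAO charge, at B3LYP-D3(BJ)/def2-SVP. The saddle point carries an N2-C4 bond order of 0.39 at the transition state and a C4-C6 bond order of 0.08. In terms of progress, N2-C4 has covered 64% of the way to its product bond order, whereas C4-C6 has covered 7% of the way to its product bond order.

B: What of the two bonds that only change order?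

A: The calculation finds an N2-C3 bond order of 0.99 and a C3-C6 bond order of 1.23.

B: Does the sequence along the whole path look the same?

A: Along the path N2-C4 changes before C4-C6, and the path runs in two stages through a single transition state, with no minimum between them. The measure of evenness comes out as a synchronicity of 0.19 at the transition state.

B: Where does charge go while C4 is between its two partners?

A: The nitrogen goes from N2 with a charge of -0.04 e at the reactant end of the path to N2 with a charge of -0.26 e at the transition state. For the migrating carbon we have C4 with a charge of 0.11 e at the reactant end of the path and C4 with a charge of 0.09 e at the transition state. The receiving carbon is C6 with a charge of -0.18 e at the reactant end of the path and C6 with a charge of -0.05 e at the transition state.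

B: So where along the path does the saddle point lie?

A: Averaged over both, the two forming and breaking bonds have made 36% of their change in bond order on average. Regarding its position, the blind forecast that the transition state would be central does not hold: the saddle point is early.

B: Now the energies. On what footing?

A: For what comes next, unless something else is named, an energy here is an electronic energy at ωB97M-V/def2-TZVP on geometries from B3LYP-D3(BJ)/def2-SVP in the gas phase, and a barrier is counted from the minimum at the reactant end of the path. Between its ends the step has a reaction energy of -12.8 kcal/mol in electronic energy between the minima at the two ends of the path at ωB97M-V/def2-TZVP//B3LYP-D3(BJ)/def2-SVP in the gas phase.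

B: And how high is the climb?

A: Two other functionals were tried on the same geometries. One yields a barrier of 56.8 kcal/mol in electronic energy above the minimum at the reactant end of the path at B3LYP-D3(BJ)/def2-SVP in the gas phase. Another yields a barrier of 59.1 kcal/mol in electronic energy above the minimum at the reactant end of the path at M06-2X/def2-TZVP//B3LYP-D3(BJ)/def2-SVP in the gas phase. The reference value is a barrier of 59.6 kcal/mol in electronic energy above the minimum at the reactant end of the path at ωB97M-V/def2-TZVP//B3LYP-D3(BJ)/def2-SVP in the gas phase. Set against this, the blind forecast of 38.0 kcal/mol for the barrier in electronic energy above the minimum at the reactant end of the path at ωB97M-V/def2-TZVP//B3LYP-D3(BJ)/def2-SVP in the gas phase came out 21.6 kcal/mol too low.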